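Start with the bonds, which the drawing spells out: `O=[C:5]=[C:1](Cl)Cl.CC[C:7]#[C:3]C1OCCO1>>CC[C:7]1=[C:3](C2OCCO2)[C:1](Cl)(Cl)[C:5]1=O`. C1-C3 and C5-C7 are the two new bonds. Nothing is cut outright. C1-C5, the carbon-carbon double bond of the ketene, drops to a single bond, and C7-C3, the triple bond of the alkyne, ends up as the ring double bond. In the product C1 keeps its two chlorines, C5 keeps its oxygen as the ring ketone, C3 carries the ring with two oxygens and C7 carries the ethyl group. The product holds a four-membered ring.

As drawn, from left to right, this step is a [2+2] cycloaddition of a ketene with an alkyne to a cyclobutenone.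

Anyone planning this ring closure has two questions. What does it cost to reach the saddle point, and what does the step pay at the end? There is a third question behind the first: how much does the quoted barrier depend on the method chosen? A barrier means nothing to me until its footing is stated.

The setting, unless another is named: electronic energy, ωB97M-V/def2-TZVP//B3LYP-D3(BJ)/def2-SVP, the gas phase, with a barrier measured from the separated molecules.

On that footing, the saddle point of this step comes out with a 12.6 kcal/mol barrier in electronic energy above the separated molecules at ωB97M-V/def2-TZVP//B3LYP-D3(BJ)/def2-SVP in the gas phase.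

The same structures can be priced by other methods, with the geometries left alone. One set of structures, the saddle point and the minima on both sides as optimised at B3LYP-D3(BJ)/def2-SVP, gives a barrier in electronic energy above the separated molecules in the gas phase of 5.5 kcal/mol at B3LYP-D3(BJ)/def2-SVP, 14.7 kcal/mol at B3LYP/6-31G(d), 4.3 kcal/mol at B3LYP-D3(BJ)/6-31G(d), 9.8 kcal/mol at B3LYP-D3(BJ)/def2-TZVP and 12.6 kcal/mol at ωB97M-V/def2-TZVP.

Now take the shifts one at a time, each counted from the method that built the geometries. Going from B3LYP-D3(BJ)/def2-SVP to B3LYP/6-31G(d)//B3LYP-D3(BJ)/def2-SVP, in electronic energy in the gas phase, raises the barrier, counted from the separated molecules, by 9.2 kcal/mol. Next, going from B3LYP-D3(BJ)/def2-SVP to B3LYP-D3(BJ)/6-31G(d)//B3LYP-D3(BJ)/def2-SVP, in electronic energy in the gas phase, lowers the barrier, counted from the separated molecules, by 1.2 kcal/mol. And going from B3LYP-D3(BJ)/def2-SVP to B3LYP-D3(BJ)/def2-TZVP//B3LYP-D3(BJ)/def2-SVP, in electronic energy in the gas phase, raises the barrier, counted from the separated molecules, by 4.3 kcal/mol.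

Where does the step lead? It leads to the cyclobutenone `CCC1=C(C2OCCO2)C(Cl)(Cl)C1=O`.

The step ends with a -53.4 kcal/mol reaction energy in electronic energy between the minima at the two ends of the path at ωB97M-V/def2-TZVP//B3LYP-D3(BJ)/def2-SVP in the gas phase.

The path also shows a -53.9 kcal/mol reaction energy in electronic energy between the minima at the two ends of the path at B3LYP-D3(BJ)/def2-SVP in the gas phase.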